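`C/[N+:9]([O-:1])=[N:7]/C(F)(F)F.[CH2:5]=[CH2:4]`

Notes on this one, for later. Five atoms make the ring in which the bonds change: O1, N9 and N7 from `C/[N+:9]([O-:1])=[N:7]/C(F)(F)F`, and C4 and C5 from `[CH2:5]=[CH2:4]`. Read round the ring, the order is N9, O1, C4, C5, N7 and back to N9.

In the reactant, N9 carries the methyl group and the formal positive charge. O1 is bonded to N9 and carries the formal negative charge. N9 is double-bonded to N7, and N7 carries the trifluoromethyl group. The other partner is a carbon-carbon double bond with two methylene ends, C4 and C5.

Now the product as drawn, `C[N:9]1[O:1][CH2:4][CH2:5][N:7]1C(F)(F)F`, a five-membered ring. Two bonds form: N7-C5 and O1-C4. N7-N9 drops to a single bond, and C5-C4 drops to a single bond. The formal charges on N9 and O1 are gone. The methyl group stays on N9 and the trifluoromethyl group stays on N7. O1 now stands between N9 and C4, and N7 is bonded to N9, C5 and the carbon of the trifluoromethyl group.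

Note to self: the two new bonds are different in kind, one nitrogen-carbon and the other oxygen-carbon, and the drawing leaves their order open. What I want to know: where on the path does the transition state lie, how high is it, and do N7-C5 and O1-C4 change together or one after the other?

Two conventions for everything below. Here, energies are given in electronic energy at B3LYP-D3(BJ)/def2-SVP in the gas phase, unless something else is named, and a barrier is counted from the complex of the two partners. Also, by bond order is meant the Wiberg bond order in the IAO basis, by charge the IAO charge.

Begin on the reactant side of the path, with the eye on the atom pairs N7 and C5, O1 and C4, where the new bonds form. 25% into the stretch of the path in which the bonds change, the electronic energy at B3LYP-D3(BJ)/def2-SVP in the gas phase stands at 15.3 kcal/mol above the complex of the two partners; N7-C5 is 2.40 Å long (bond order 0.13), O1-C4 is 2.32 Å long (0.14).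

Next to look at is the top of the path. Where along the bond changes is it? In the calculation, the transition state lies at 52% of the stretch of the path in which the bonds change. How should that position be classed? Here, judged by how far the bond changes have come, the transition state is central. And how high is the top? The calculation gives the saddle point a barrier in electronic energy above the complex of the two partners at B3LYP-D3(BJ)/def2-SVP in the gas phase that comes to 21.5 kcal/mol. Beside it stands a barrier in electronic energy above the complex of the two partners at ωB97M-V/def2-TZVP//B3LYP-D3(BJ)/def2-SVP in the gas phase that comes to 25.7 kcal/mol.

Now the second question, the order of the two new bonds. Along the path O1-C4 and N7-C5 change together. How do the two stand against each other at the top? O1-C4 and N7-C5 are about equally far along at the transition state. And where does each one reach the midpoint of its change? N7-C5 reaches half of its change at 58% of the stretch of the path in which the bonds change, and O1-C4 reaches half of its change at 58% of that stretch. How many stages are there? In the computed profile, the path runs in one stage.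

Last stop is the product end of the stretch: look again at the same two atom pairs, and at where the energy stands against the complex. 97% into the stretch of the path in which the bonds change, the electronic energy at B3LYP-D3(BJ)/def2-SVP in the gas phase stands at 9.5 kcal/mol below the complex of the two partners; N7-C5 is 1.61 Å long (bond order 0.90), O1-C4 is 1.53 Å long (0.90).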